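On the left of `O=[N+]([O-])c1cccc([N+:5](=[CH2:1])[CH-:10]/[CH:3]=[CH:7]\[CH3:6])c1>>O=[N+]([O-])c1cccc([N:5]([CH3:1])/[CH:10]=[CH:3]\[CH:7]=[CH2:6])c1`, N5 carries a formal positive charge and three groups: the methylene carbon C1, joined to it by a double bond; C10, which bears a formal negative charge; and an aryl ring with a nitro group meta to N5. From C10 the chain runs on through C3 and C7, which share a double bond, to the methyl carbon C6, which holds H6.

The step drawn here, read from left to right, is a [1,6] shift of hydrogen from a methyl group, cis to the dipole on the far carbon of the vinyl group, to the methylene end of a vinyl azomethine ylide, giving an N-methyl-1-aminodiene.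

As drawn, H6-C6 breaks and H6-C1 forms. N5-C1 drops to a single bond, C7-C3 drops to a single bond, C3-C10 rises to a double bond and C6-C7 rises to a double bond.

How high is the barrier of this step, and how far does that number depend on the kind of energy, the level and the medium? As a convention, unless something else is named, an energy here is an electronic energy at ωB97M-V/def2-TZVP on geometries from B3LYP-D3(BJ)/def2-SVP in the gas phase and a barrier is counted from the reactant at its lowest located minimum. The starting figure is a barrier of 4.9 kcal/mol in electronic energy above the reactant at its lowest located minimum at ωB97M-V/def2-TZVP//B3LYP-D3(BJ)/def2-SVP in the gas phase.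

The next kind of energy brings a barrier of 4.0 kcal/mol in electronic energy with zero-point energy above the reactant at its lowest located minimum at ωB97M-V/def2-TZVP//B3LYP-D3(BJ)/def2-SVP in the gas phase. After that comes a barrier of 2.8 kcal/mol in enthalpy above the reactant at its lowest located minimum at ωB97M-V/def2-TZVP//B3LYP-D3(BJ)/def2-SVP in the gas phase. The calculation then places the saddle point at a barrier of 6.4 kcal/mol in free energy (harmonic, 1 atm) above the reactant at its lowest located minimum at ωB97M-V/def2-TZVP//B3LYP-D3(BJ)/def2-SVP in the gas phase.

The treatment of low modes after Grimme places the entropy of each vibration between that of a harmonic oscillator and that of a free rotor, the softer vibrations standing nearer the rotor, while zero-point energy and enthalpy stay harmonic. This treatment brings a barrier of 5.6 kcal/mol in free energy (low modes after Grimme, 1 atm) above the reactant at its lowest located minimum at ωB97M-V/def2-TZVP//B3LYP-D3(BJ)/def2-SVP in the gas phase. A change of standard state gives a barrier of 6.4 kcal/mol in free energy (harmonic, 1 M) above the reactant at its lowest located minimum at ωB97M-V/def2-TZVP//B3LYP-D3(BJ)/def2-SVP in the gas phase. With the low modes treated after Grimme, the same change gives a barrier of 5.6 kcal/mol in free energy (low modes after Grimme, 1 M) above the reactant at its lowest located minimum at ωB97M-V/def2-TZVP//B3LYP-D3(BJ)/def2-SVP in the gas phase.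

Now the geometries stay as they are and the level changes. On the geometries optimised at B3LYP-D3(BJ)/def2-SVP, the saddle point's and those of the minima on both sides, the barrier in electronic energy above the reactant at its lowest located minimum in the gas phase comes to 3.4 kcal/mol at B3LYP-D3(BJ)/def2-SVP, 4.8 kcal/mol at B3LYP/6-31G(d), 1.7 kcal/mol at PBE0-D3(BJ)/def2-SVP, 4.8 kcal/mol at ωB97X-D/def2-TZVP and 4.9 kcal/mol at ωB97M-V/def2-TZVP. Each of the other levels can also be set against the level of the geometries. With B3LYP-D3(BJ)/def2-SVP as the reference, B3LYP/6-31G(d)//B3LYP-D3(BJ)/def2-SVP gives a barrier, counted from the reactant at its lowest located minimum, that is 1.4 kcal/mol higher, in electronic energy in the gas phase. With B3LYP-D3(BJ)/def2-SVP as the reference, PBE0-D3(BJ)/def2-SVP//B3LYP-D3(BJ)/def2-SVP gives a barrier, counted from the reactant at its lowest located minimum, that is 1.7 kcal/mol lower, in electronic energy in the gas phase. With B3LYP-D3(BJ)/def2-SVP as the reference, ωB97X-D/def2-TZVP//B3LYP-D3(BJ)/def2-SVP gives a barrier, counted from the reactant at its lowest located minimum, that is 1.4 kcal/mol higher, in electronic energy in the gas phase.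

Two continuum models, each applied to two solvents, come last. At B3LYP-D3(BJ)/def2-SVP, in electronic energy, a conductor-like polarizable continuum model of acetonitrile in place of the gas phase moves the barrier, counted from the reactant at its lowest located minimum, by 0.8 kcal/mol: the two values count as about the same. At B3LYP-D3(BJ)/def2-SVP, in electronic energy, the SMD (solvation model based on density) continuum model of acetonitrile in place of the gas phase moves the barrier, counted from the reactant at its lowest located minimum, by 0.5 kcal/mol: the two values count as about the same. At B3LYP-D3(BJ)/def2-SVP, in electronic energy, a conductor-like polarizable continuum model of toluene in place of the gas phase moves the barrier, counted from the reactant at its lowest located minimum, by 0.5 kcal/mol: the two values count as about the same. At B3LYP-D3(BJ)/def2-SVP, in electronic energy, the SMD (solvation model based on density) continuum model of toluene in place of the gas phase moves the barrier, counted from the reactant at its lowest located minimum, by 0.1 kcal/mol: the two values count as about the same.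

The path ends at `C=C/C=C\N(C)c1cccc([N+](=O)[O-])c1`. The step has a reaction energy of -27.9 kcal/mol in electronic energy between the minima at the two ends of the path at B3LYP-D3(BJ)/def2-SVP in the gas phase. It also has a reaction energy of -31.7 kcal/mol in electronic energy between the minima at the two ends of the path at ωB97M-V/def2-TZVP//B3LYP-D3(BJ)/def2-SVP in the gas phase.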